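`C[C:4](C)=[CH2:6].O[CH:3](O)[CH3:5]`

Two hydroxyl groups sit on C3 of the diol, and C3 also bears the hydrogen H3 and is joined to C5, a methyl carbon whose three hydrogens include H5. In isobutene, two methyl groups sit on C4, and C4 is doubly bonded to C6, a methylene end. Both oxygen atoms stand on C3; C4, C5 and C6 bear carbon and hydrogen alone. As drawn, the reaction is `C[C:4](C)=[CH2:6].O[CH:3](O)[CH3:5]>>O[C:3](O)=[CH2:5].C[CH:4](C)[CH3:6]`. By its class are meant the steps of two public data sets, computed anew, that share its pattern of bonds formed, broken and changed in order between the same elements. The step passes two hydrogen atoms from the diol to isobutene, and the two hydrogens that move stand on neighbouring carbons, C3 and C5. The C3-H3 bond and the C5-H5 bond break. H3-C4 forms on the carbon that bears the two methyl groups, and H5-C6 forms on the methylene end. Two bonds form and two break, all of them to hydrogen. At the saddle point the reacting atoms C3, H3, C4, C6, H5 and C5 form a ring of six atoms. C3-C5 rises to a double bond and C4-C6 drops to a single bond. The hydroxyl groups and the methyl groups stay in place as drawn: no bond to oxygen forms or breaks, and no new bond joins a carbon atom of one molecule to a carbon atom of the other. New in the products are the double bond of an ethene that carries both hydroxyl groups on C3 and has C5 as a methylene end, and, in isobutane, the former H3 on C4 and a methyl carbon C6 that carries H5. Barriers from the separated molecules, in electronic energy, in the gas phase, on geometries optimised at B3LYP-D3(BJ)/def2-SVP. The barrier of this step: 58.2 kcal/mol at M06-2X/def2-TZVP; 58.1 kcal/mol at ωB97M-V/def2-TZVP; the move, -0.1 kcal/mol. Its class, 71 steps computed alike, has a median of +0.4 kcal/mol for that change, with eight of ten from -0.2 kcal/mol to +1.1 kcal/mol: this step lies inside that span. The class's median move, +0.4 kcal/mol, is small: what counts on a next step of this class computed alike is the allowance: the barrier at M06-2X/def2-TZVP with the median added came within 0.7 kcal/mol of the barrier at ωB97M-V/def2-TZVP in eight of ten or more of these steps. For this step too the sum came within the allowance: 58.6 kcal/mol, 0.5 kcal/mol from its barrier at ωB97M-V/def2-TZVP; with nothing added the two barriers lie 0.1 kcal/mol apart; this step is itself among the 71 steps counted.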